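`C[C:9](=[O:7])/[CH:1]=[CH:4]\[O:2][CH:3]=O>>C/[C:9]([O:7][CH:3]=O)=[CH:1]/[CH:4]=[O:2]`

`C[C:9](=[O:7])/[CH:1]=[CH:4]\[O:2][C:3](=O)c1ccccc1>>C/[C:9]([O:7][C:3](=O)c1ccccc1)=[CH:1]/[CH:4]=[O:2]`

The pair shown is made of two reactions of a single class: from left to right as drawn, a 1,5-shift of an acyl group between the two oxygens of an enol ester of a 1,3-dicarbonyl compound each time.

The single change between the two structures lies on C3: the hydrogen member carries a hydrogen atom there, the phenyl member a phenyl group. On the left-hand side of each reaction stands the enol ester. A methyl group is attached to the ketone carbon C9, which bears the carbonyl oxygen O7 and is joined to C1; C1 is double-bonded to C4. C4 bears the enol oxygen O2, and O2 is bonded to C3, the carbonyl carbon of the acyl group: a formyl group in the hydrogen member, a benzoyl group in the phenyl member. On the right-hand side the acyl group stands on O7, C9 is an enol carbon, and the chain ends in an aldehyde with C4 as its carbonyl carbon and O2 as its oxygen. The same bonds change in both reactions. O7-C3 is a new bond on the right-hand side, and O2-C3 is lost. C9-C1 rises to a double bond and C4-O2 rises to a double bond; O7-C9 drops to a single bond and C1-C4 drops to a single bond. On each side the changed group stands directly on C3, an atom whose bonds change.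

The four reaction energies are electronic energies, computed for the gas phase; lower means further towards the negative; at 1.0 kcal/mol or less apart, two reaction energies are too close to call; either member's reaction energy is a difference between the reactant and the product, each at its lowest located minimum: right-hand side less left-hand side; the four numbers rest on the structures optimised at B3LYP-D3(BJ)/def2-SVP. For the reaction energy at B3LYP/def2-SVP the calculation returns 2.9 kcal/mol for the hydrogen member and 4.1 kcal/mol for the phenyl member: the hydrogen member is lower in reaction energy by 1.2 kcal/mol. The hydrogen member's reaction energy at B3LYP-D3(BJ)/def2-SVP amounts to 2.7 kcal/mol, the phenyl member's to 3.5 kcal/mol; the two differ by 0.8 kcal/mol: too close to call. The phenyl member's reaction energy less the hydrogen member's equals the energy of an exchange on paper, in which the phenyl member's reaction runs forwards and the hydrogen member's backwards. The shifts from B3LYP/def2-SVP to B3LYP-D3(BJ)/def2-SVP are -0.2 kcal/mol (the hydrogen member) and -0.6 kcal/mol (the phenyl member); with its sign, the difference is +1.2 kcal/mol before and +0.8 kcal/mol after the change, 0.4 kcal/mol apart. The count for this class covers 311 pairs built from 235 reactions: the median sizes are 0.6 kcal/mol for the shift of a reaction energy and 0.3 kcal/mol for the change of a difference; in eight pairs out of ten the change stays at 1.0 kcal/mol or less; 104 pairs can be ranked at B3LYP/def2-SVP, and at B3LYP-D3(BJ)/def2-SVP the ranking is unchanged in 61, reversed in 2 and lost, as too close, in 41; this pair was itself counted. For a pair of the class that was not counted, estimate the difference at B3LYP-D3(BJ)/def2-SVP by the one at B3LYP/def2-SVP; eight times out of ten the two lie within 1.0 kcal/mol; the ranking is kept in 61 of 104 ranked pairs; single reaction energies are shifted at least twice as much, 0.6 kcal/mol against 0.3 kcal/mol in the median; whether either level is right in itself, these counts do not say. For this pair the rule is off by 0.4 kcal/mol, a miss within the 1.0 kcal/mol that covers eight pairs in ten; the hydrogen member lies lower at B3LYP/def2-SVP, while at B3LYP-D3(BJ)/def2-SVP no lower member can be named.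

How often such an estimate holds was counted on some computed cases of the class; for further cases it may hold less often.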